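`COc1ccc([C:3]2=[CH:9][CH2:2][C:4](=[O:7])[CH2:6]2)cc1>>COc1ccc([C:3]([CH:9]=[CH2:2])=[CH2:6])cc1.[C-:4]#[O+:7]`

`Cl[C:3]1=[CH:9][CH2:2][C:4](=[O:7])[CH2:6]1>>[O+:7]#[C-:4].Cl[C:3]([CH:9]=[CH2:2])=[CH2:6]`

The pair shown is made of two reactions of a single class: each time, from left to right as drawn, a cheletropic loss of carbon monoxide from a cyclic ketone to a diene.

The 4-methoxyphenyl member and the chloro member share one reacting skeleton. On the left-hand side of each stands a single molecule, a five-membered cyclic ketone with one carbon-carbon double bond in the ring. On the right-hand side of each stand two molecules, carbon monoxide and an open-chain diene. In the ring, C3 is double-bonded to C9, C9 is joined to C2, and C4 bears O7 and is joined to C2 and C6, while C6 closes the ring at C3. The two bonds C2-C4 and C6-C4 break, and the ring is gone. C4 and O7 make up the carbon monoxide, where C4-O7 is drawn as a triple bond in place of the double bond of the ketone. C2-C9 and C3-C6 each rise to a double bond, and C9-C3 drops to a single bond; the diene chain reads C6, C3, C9, C2. The one group changed stands on C3, an atom whose bonds change: the 4-methoxyphenyl group in the 4-methoxyphenyl member, a chlorine atom in the chloro member. On the left-hand side, C3 is a ring carbon of the double bond; on the right-hand side, it is an inner carbon of the diene, bonded to C6 and C9.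

Reaction energies are ranked with their signs, the more negative being the lower, and not ranked at 1.0 kcal/mol or less apart; structures are not part of the comparison: reactants and products are those optimised at B3LYP-D3(BJ)/def2-SVP for both levels; one definition serves both members: right-hand side less left-hand side, taken between the separate, relaxed molecules of the two sides; the reaction energies compared are electronic ones, for the gas phase.

Taken at B3LYP-D3(BJ)/def2-SVP, the reaction energy is 32.5 kcal/mol in the 4-methoxyphenyl member's case and 28.3 kcal/mol in the chloro member's; the chloro member's reaction energy is the lower of the two, by 4.2 kcal/mol.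

For the reaction energy at ωB97M-V/def2-TZVP the calculation returns 26.7 kcal/mol for the 4-methoxyphenyl member and 24.0 kcal/mol for the chloro member; the chloro member's reaction energy is the lower of the two, by 2.7 kcal/mol.

Subtracting the 4-methoxyphenyl member's reaction energy from the chloro member's gives the energy of a formal exchange: the chloro member's reaction forwards, the 4-methoxyphenyl member's backwards.

Between B3LYP-D3(BJ)/def2-SVP and ωB97M-V/def2-TZVP the shifts in reaction energy are -5.8 kcal/mol for the 4-methoxyphenyl member, -4.3 kcal/mol for the chloro member; the difference between the two changes by 1.5 kcal/mol, from -4.2 kcal/mol to -2.7 kcal/mol.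

In this class, where 320 pairs of 264 reactions are counted, the median sizes are 4.5 kcal/mol for the shift of a reaction energy and 0.5 kcal/mol for the change of a difference; in eight pairs out of ten the change stays at 1.1 kcal/mol or less; ranking is possible at B3LYP-D3(BJ)/def2-SVP for 192 pairs: at ωB97M-V/def2-TZVP the ranking comes out the same in 148, opposite in none, too close to call in 44; the pairs counted for the class include this pair.

In the case of one more pair from this class, no correction is applied: the difference at B3LYP-D3(BJ)/def2-SVP is taken over at ωB97M-V/def2-TZVP, and eight times out of ten that misses by 1.1 kcal/mol or less; of the 192 ranked pairs the ranking survives in 148; a difference changes by 0.5 kcal/mol in the median, a reaction energy on its own shifts by 4.5 kcal/mol: at least twice as much; agreement between the two settings is counted; the accuracy of either level is a separate matter.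

The rule, applied to this pair, misses by 1.5 kcal/mol, outside the 1.1 kcal/mol allowed; and the chloro member keeps the lower reaction energy from B3LYP-D3(BJ)/def2-SVP to ωB97M-V/def2-TZVP.

How often such an estimate holds was counted on some computed cases of the class; for further cases it may hold less often.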